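Which bonds have to be made and broken in `O=C(C(F)(F)F)/[CH:3]=[CH:2]/[CH:1]=[CH:10]\[CH:8]=[C:5]=[O:7]>>O=C(C(F)(F)F)[C@H:3]1[C:5](=[O:7])[CH:8]=[CH:10][CH:1]=[CH:2]1`?

As drawn, from left to right, this step is a six-electron ring closure of a dienylketene to a cyclohexa-2,4-dienone.

C5-C3 forms, and it is the one new bond; no bond breaks in this step. Beside it, C8-C10 rises to a double bond and C1-C2 rises to a double bond. C5-C8 drops to a single bond, C10-C1 drops to a single bond, and C2-C3 drops to a single bond.

Now take the open molecule atom by atom. Its backbone is a chain of six carbons, C3, C2, C1, C10, C8 and C5, in which three carbon-carbon double bonds alternate with two single bonds. At one end, C5 is the ketene carbon: it carries O7 by a double bond, C8 by a double bond, and no hydrogen. At the other end, C3 carries one hydrogen and a trifluoroacetyl group, a ketone carbonyl whose carbon bears a trifluoromethyl group. C2, C1, C10 and C8 each carry one hydrogen. Two double-bond geometries are drawn. Across the double bond between C1 and C10, C2 and C8 stand cis; across the double bond between C2 and C3, C1 and the trifluoroacetyl carbon stand trans.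

The product holds a six-membered ring of C3, C5, C8, C10, C1 and C2, closed by the new bond. C3 is now a ring carbon with four single bonds, to C2, C5, its hydrogen and the trifluoroacetyl group, and it is drawn as a stereocentre. C5 is now a ring ketone carbon, bonded to C3 and C8, with O7 as its carbonyl oxygen.

Both barriers count from the minimum at the reactant end of the path, at B3LYP-D3(BJ)/def2-SVP, with geometries and harmonic frequencies of that level, as an ideal gas at 298.15 K and 1 atm; in this class one molecule passes through the saddle point. A Gibbs free energy of activation adds to the electronic barrier the changes in zero-point energy, thermal enthalpy and, times minus the temperature, entropy. The barrier goes from 6.0 kcal/mol in electronic energy to 7.4 kcal/mol in free energy: by +1.4 kcal/mol. By itself the entropy term is +2.3 kcal/mol: on one molecule's way to the saddle point, translation and nearly all rotation stay as they were. In the 53 reactions counted for this class the median correction is +1.0 kcal/mol, four in five from +0.6 kcal/mol to +1.2 kcal/mol; here it lies over that range. A margin of 0.4 kcal/mol around the electronic barrier plus 1.0 kcal/mol took in at least four in five of these reactions: keep it for a further reaction. Here: 7.0 kcal/mol by the sum, 7.4 kcal/mol by the calculation: 0.4 kcal/mol apart, inside the margin; the margin is the longer of that range's two sides from the median, so a reaction beyond the end nearer the median can still lie inside it.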